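`Cl[C:5]([CH:3]=[CH2:8])=[CH2:2].O=C[CH:4]=[CH2:9]>>O=C[C@H:4]1[CH2:8][CH:3]=[C:5](Cl)[CH2:2][CH2:9]1`

`CS(=O)(=O)[C:5]([CH:3]=[CH2:8])=[CH2:2].O=C[CH:4]=[CH2:9]>>CS(=O)(=O)[C:5]1=[CH:3][CH2:8][C@H:4](C=O)[CH2:9][CH2:2]1`

The pair shown is made of two reactions of a single class: from left to right as drawn, a Diels-Alder reaction each time.

The single change between the chloro member and the methylsulfonyl member is the group on C5: a chloro group in the one, and in the other a methylsulfonyl group, attached through its sulfur atom. The left-hand side of each reaction holds two separate molecules. One is an open chain of four carbons, with double bonds at C8-C3 and C5-C2 and a single bond at C3-C5. The other has a double bond at C4-C9 and a formyl group on C4. The right-hand side holds one molecule with a six-membered carbon ring, running C4, C8, C3, C5, C2, C9. Two bonds form, C8-C4 and C2-C9; they join the two molecules and close the ring. C8-C3, C5-C2 and C4-C9 each drop to a single bond, and C3-C5 rises to a double bond. On the left-hand side, the varied group sits on C5, an atom shared by C3-C5 and C5-C2. On the right-hand side, it sits on C5 as a ring atom of the C3-C5 double bond. Neither new bond reaches C5: it stands next to C2, an end of C2-C9, and C3 lies between it and C8.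

At neither level is a structure relaxed again: reactants and products stand as optimised at B3LYP-D3(BJ)/def2-SVP; what is compared throughout is the electronic reaction energy in the gas phase; right-hand side less left-hand side, taken between the separate, relaxed molecules of the two sides: that is either member's reaction energy; lower means more negative or less positive, and a lower member is named only where the two differ by more than 1.0 kcal/mol.

At B3LYP-D3(BJ)/def2-SVP, -46.3 kcal/mol is computed as the reaction energy of the chloro member, -48.7 kcal/mol as that of the methylsulfonyl member; the difference comes to 2.4 kcal/mol, and the lower value belongs to the methylsulfonyl member.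

The chloro member's reaction energy at B3LYP-D3(BJ)/def2-TZVP amounts to -38.3 kcal/mol, the methylsulfonyl member's to -41.0 kcal/mol; the difference comes to 2.7 kcal/mol, and the lower value belongs to the methylsulfonyl member.

The difference, the methylsulfonyl member's reaction energy less the chloro member's, is itself a reaction energy: that of a formal exchange, the methylsulfonyl member's reaction run forwards and the chloro member's run backwards.

As the level changes, the chloro member's reaction energy shifts by +8.0 kcal/mol, the methylsulfonyl member's by +7.7 kcal/mol; the difference reads -2.4 kcal/mol at B3LYP-D3(BJ)/def2-SVP and -2.7 kcal/mol at B3LYP-D3(BJ)/def2-TZVP and so changes by 0.3 kcal/mol.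

In this class, where 3,580 pairs of 3,825 reactions are counted, a reaction energy shifts by 7.7 kcal/mol in the median, a difference by 0.4 kcal/mol (sizes only); eight in ten differences change by 0.9 kcal/mol at most; a lower member can be named at B3LYP-D3(BJ)/def2-SVP in 2,304 pairs: at B3LYP-D3(BJ)/def2-TZVP the same member is lower in 2,049, the other in 27, and the call is too close in 228; that count includes this pair.

In the case of one more pair from this class, take the difference at B3LYP-D3(BJ)/def2-TZVP to be its value at B3LYP-D3(BJ)/def2-SVP: within 0.9 kcal/mol of that value eight times out of ten; the ranking is kept in 2,049 of 2,304 ranked pairs; single reaction energies are shifted at least twice as much, 7.7 kcal/mol against 0.4 kcal/mol in the median; the counts compare one setting with the other and give no verdict on either level.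

This pair's own difference changes by 0.3 kcal/mol between the two settings, within the rule's 0.9 kcal/mol; the methylsulfonyl member stays the lower member, at B3LYP-D3(BJ)/def2-SVP and at B3LYP-D3(BJ)/def2-TZVP.

How often such an estimate holds was counted on some computed cases of the class; for further cases it may hold less often.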